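`C[C:8](C[CH:9]=[C:10](N)N)=[O:13]>>C[C:8]12C[CH:9]1[C:10](N)(N)[O:13]2` is the first reaction, and `O[C:5](=[C:2]=[O:1])[CH:11](O)O>>O[C:5]([CH:2]=[O:1])=[C:11](O)O` is the second reaction. Each is one molecule rearranging into one isomer, with nothing added and nothing split off. That is the sort of change I like to trace with a pencil, atom by atom.

Take the first reaction. What goes in is `C[C:8](C[CH:9]=[C:10](N)N)=[O:13]`, an open chain with a methyl ketone at one end. C8 is the carbonyl carbon; it carries the methyl group, the oxygen O13 and a methylene group. That methylene group leads to C9, an alkene carbon with one hydrogen. C9 is double-bonded to C10, which carries two amino groups. Ketone and alkene are held apart by a single saturated carbon. Which bonds change? C8-C9 forms, carbon to carbon, and C10-O13 forms, carbon to oxygen. In the same step C10-C9 drops to a single bond and C8-O13 drops to a single bond. The two double bonds of the chain add across each other: carbonyl carbon to the alkene carbon with the hydrogen, carbonyl oxygen to the carbon with the amino groups. At the saddle point the reacting atoms form a ring of four atoms: C8, C9, C10 and O13. What comes out is `C[C:8]12C[CH:9]1[C:10](N)(N)[O:13]2`. The ketone is gone and the alkene is gone. In their place stand two rings that share the new carbon-carbon bond: a three-membered ring of carbon atoms, closed through the old methylene group, and a four-membered ring with one oxygen atom in it. C10 now holds four single bonds, two to the amino groups, one to C9 and one to O13. C8 holds the methyl group, the methylene group, C9 and O13. How high is the barrier to such a closure?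

Each barrier is counted from the minimum at the reactant end of the path; all stand at ωB97M-V/def2-TZVP on geometries from B3LYP-D3(BJ)/def2-SVP in the gas phase. The frequencies at B3LYP-D3(BJ)/def2-SVP give the zero-point and thermal terms; the temperature is 298.15 K. The first reaction's barrier in kcal/mol: electronic energy 47.0; with zero-point energy 45.7; enthalpy 45.1; free energy (harmonic, 1 atm) 46.9; free energy (low modes after Grimme, 1 M) 46.6.

Now the second reaction. What goes in is `O[C:5](=[C:2]=[O:1])[CH:11](O)O`, a ketene. O1 is the ketene oxygen, and C2 is the middle carbon of the ketene, with one double bond to O1 and one to C5. C5 carries a hydroxyl group and the saturated carbon C11. C11 carries two hydroxyl groups and the hydrogen H11. The molecule has three hydroxyl groups, no nitrogen and no ring. Here a hydrogen moves. C11-H11 breaks and C2-H11 forms: H11 leaves the carbon with the two hydroxyl groups and lands on the ketene carbon, with C5 between the two in the chain. The carbon skeleton adjusts around it: C11-C5 rises to a double bond and C5-C2 drops to a single bond. C2 and O1 are drawn double-bonded on both sides of the arrow. Of the five named atoms, four form a ring at the saddle point, and the C2-O1 bond, which changes only in its computed order, lies outside that ring. What comes out is `O[C:5]([CH:2]=[O:1])=[C:11](O)O`: an aldehyde, H11 being its aldehyde hydrogen, attached to an alkene in which C5 keeps its hydroxyl group and C11 keeps both of its own. The ketene is gone; the chain is still an open chain of three carbon atoms. How high is the barrier for this hydrogen shift?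

From electronic energy to free energy, the second reaction's barrier in kcal/mol reads 45.4, 42.0 (zero-point energy added), 41.7 (enthalpy), 42.5 (free energy, harmonic, 1 atm), 42.3 (free energy, low modes after Grimme, 1 M).

Put the two drawings next to each other. Both start from a carbon-oxygen double bond and a carbon that bears two heteroatom groups, both are isomerisations, and in both the saddle point has a ring of four atoms. The differences are plain too. The first reaction makes two bonds between heavy atoms and moves no hydrogen; the second reaction hands one hydrogen from carbon to carbon. The first reaction spends two double bonds and ends with two rings; the second reaction keeps its count of double bonds and stays an open chain. In the first reaction the carbon with the two amino groups gives up its double bond; in the second reaction the carbon with the two hydroxyl groups acquires one. Nitrogen and a methyl group appear in the first molecule alone.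

Among these points, one or more of the bonds that form or break in the second reaction end at a hydrogen atom, in the first reaction none does; both start from one molecule and end as one. What does the zero-point energy do to each barrier? In the calculation, adding zero-point energy moves the second reaction's barrier by -3.4 kcal/mol and the first reaction's by -1.3 kcal/mol: the second reaction's step is the lower by 2.1 kcal/mol. And the step from enthalpy to free energy? According to the computed values, going from enthalpy to free energy (harmonic, 1 atm) moves the first reaction's barrier by +1.8 kcal/mol and the second reaction's by +0.8 kcal/mol: the first reaction's step is the higher by 1.0 kcal/mol. How do the zero-point steps sit among other computed reactions of their kind? For the ring closure, -1.3 kcal/mol is the first reaction's zero-point step; the 4,051 computed reactions from one molecule with no hydrogen among the atoms whose bonds form or break have a median of -1.8 kcal/mol, with the first tenth at -3.3 kcal/mol and the last at -0.8 kcal/mol: it lies between the two tenths. For the hydrogen shift, the second reaction's zero-point step, -3.4 kcal/mol, lies between the first and the last tenth of the 2,900 computed reactions from one molecule with a hydrogen among the atoms whose bonds form or break: median -3.7 kcal/mol, first and last tenth -5.5 kcal/mol and -2.6 kcal/mol. What of the standard state? A move of the standard state from 1 atm to 1 M changes neither free-energy barrier: one species goes in and one saddle point comes out in each reaction. Where do the two barriers stand against each other? The calculation finds that in electronic energy the first reaction's barrier is the higher by 1.6 kcal/mol, in free energy (low modes after Grimme, 1 M) by 4.3 kcal/mol: the gap has grown by 2.7 kcal/mol. For this pair, as in 81 of 100 pairs of this kind, the reaction with a hydrogen among the atoms whose bonds form or break has the lower zero-point step.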